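Which bonds change, and between which labelled atoms, in the step `Clc1ccc([N:4]=[N+:3]=[N-:9])cc1.COC[CH:7]=[CH2:8]>>COC[C@@H:7]1[N:9]=[N:3][N:4](c2ccc(Cl)cc2)[CH2:8]1`?

The azide `Clc1ccc([N:4]=[N+:3]=[N-:9])cc1` carries its nitrogen chain on a benzene ring: N4 is bonded to a ring carbon, and a chlorine sits on the ring carbon para to it. N3 is the central nitrogen, with a formal positive charge, and N9 is the terminal nitrogen, with a formal negative charge. The alkene `COC[CH:7]=[CH2:8]` has a methoxymethyl group and one hydrogen on C7, and C8 is a methylene end with two hydrogens. As drawn, from left to right, this step is a 1,3-dipolar cycloaddition of an azide to an alkene.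

Two bonds form: N4-C8 forms between the aryl-bearing nitrogen and the methylene end, and N9-C7 forms between the terminal nitrogen and the substituted alkene carbon. C8-C7, drawn double in the alkene, drops to a single bond. N4-N3, drawn double in the azide, drops to a single bond as well. N9-N3 is drawn double on both sides of the arrow. The formal charges on N3 and N9 are gone in the product `COC[C@@H:7]1[N:9]=[N:3][N:4](c2ccc(Cl)cc2)[CH2:8]1`, which is drawn neutral at every atom. Its ring has five atoms, in the sequence C7, N9, N3, N4, C8. C7 now carries four different substituents and is drawn as a stereocentre of one configuration.

Barriers are heights above the separated molecules; every structure stays as optimised in the gas phase; a solvent model changes the energy alone; all barriers rest on electronic energies from B3LYP-D3(BJ)/def2-SVP. This step's barrier stands at 13.9 kcal/mol in the gas phase and at 14.4 kcal/mol in a conductor-like polarizable continuum model of toluene; that makes a shift of +0.5 kcal/mol. Among the steps counted for the class, 759 in all, the barrier shifts by a median of +0.9 kcal/mol, in eight of ten steps by +0.4 kcal/mol to +1.6 kcal/mol; this step is one of the counted; it lies within that span. Where a further step of this class comes in, add 0.9 kcal/mol to its barrier in the gas phase to estimate the one in the conductor-like model of toluene; the margin on that is 0.7 kcal/mol (so far does the span reach from its median); the margin speaks of the shift alone and leaves open whether the continuum model is right; with 0.7 kcal/mol of margin on 0.9 kcal/mol, eight cases of ten share the sign of the shift, while its size runs from +0.4 kcal/mol to +1.6 kcal/mol. On the present step 13.9 kcal/mol plus 0.9 kcal/mol comes out at 14.8 kcal/mol, beside 14.4 kcal/mol computed in the conductor-like model of toluene; the gap, 0.4 kcal/mol, lies inside the margin; the barrier in the gas phase, left as it is, lies 0.5 kcal/mol from the value computed in the conductor-like model of toluene.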